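The ring of five reacting atoms at the transition state belongs to this reaction: `Fc1ccc([C:7]#[N+:1][O-:4])cc1.C[C:6](C(F)(F)F)=[CH2:5]>>C[C@@:6]1(C(F)(F)F)[O:4][N:1]=[C:7](c2ccc(F)cc2)[CH2:5]1`. Its members are C7, N1, O4, C6 and C5, in that order, and C5 links back to C7.

Which atoms does each molecule bring? The nitrile oxide brings three in a row: C7 is bonded to N1, and N1 is bonded to O4. C7 also carries the fluorophenyl ring, and C7-N1 is drawn as a triple bond. N1 bears a formal positive charge and O4 a formal negative one. The alkene brings the other two atoms. C5 is its methylene end, and C6 carries a methyl group and the trifluoromethyl group. C5 and C6 are joined by a double bond.

Which new bonds are needed? The two ends of the three-atom row meet the two ends of the double bond. C7-C5 forms, which joins the aryl-bearing carbon to the methylene end. O4-C6 forms, which joins the oxygen to the carbon with the methyl and trifluoromethyl groups. Two bonds form, and no bond breaks.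

What becomes of the multiple bonds? C5-C6 drops to a single bond. C7-N1 is drawn as a double bond in the product, and the formal charges on N1 and O4 are gone.

What does the product look like as drawn? It has a single new ring of five atoms, in which oxygen and nitrogen are neighbours. C5 is a methylene group between C6 and C7. C6 is a stereocentre with four different groups: O4, C5, the methyl group and the trifluoromethyl group. The fluorophenyl ring stays on C7, outside the new ring.

What does the passage through the ring of reacting atoms cost?

No structure was relaxed in a solvent: each number there rests on single points at the gas-phase geometries and is set against the gas phase; energies are electronic, at B3LYP-D3(BJ)/def2-SVP, the barrier counted from the complex of the two partners; 0.5 kcal/mol or less counts as about the same. For this step the calculation finds a barrier of 15.9 kcal/mol in the gas phase. In the conductor-like model acetonitrile lowers the barrier by 0.5 kcal/mol and toluene lowers it by 0.2 kcal/mol: both count as about the same as in the gas phase. In SMD acetonitrile lowers the barrier by 0.9 kcal/mol and toluene lowers it by 0.2 kcal/mol: the second counts as about the same as in the gas phase. Which of the two continuum models is used, the conductor-like one or SMD, moves the barrier by no more than 0.5 kcal/mol for either solvent.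

The charges are IAO charges. The labelled atoms are C7, N1 and O4 of the nitrile oxide and C5 and C6 of the alkene; at them C7-C5 and O4-C6 form, C5-C6 drops to a single bond, C7-N1 is drawn triple in the reactant and double in the product, and O4-N1 is drawn single on both sides. Signs aside, the labelled atoms bear 0.11 e less charge at the transition state than at the reactant end of the path. Take 100 steps computed alike whose labelled atoms bear over 0.10 e less charge, signs aside, at the transition state: acetonitrile in the conductor-like model lowers the barrier in 31 of them, leaves it about the same in 36 and raises it in 33; this step is among the 36 with about the same barrier; in SMD acetonitrile lowers this step's barrier.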